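Five atoms make up the ring in which the bonds change at the saddle point of `CC(C)[N:5]=[N+:9]=[N-:7].c1coc([C:2]#[CH:6])c1>>CC(C)[n:5]1[n:9][n:7][cH:6][c:2]1-c1ccco1`. N5, N9 and N7 are the chain of the azide `CC(C)N=[N+]=[N-]`; C2 and C6 are the triple bond of `C#Cc1ccco1`.

As drawn, from left to right, this step is a 1,3-dipolar cycloaddition of an azide to an alkyne.

Which atoms of the two molecules join up? The drawn structures answer this. N5 carries the isopropyl group, and C2 carries the furan ring. N5-C2 forms at one end of the chain, and N7-C6 forms at the other, where C6 bears its hydrogen. In the product `CC(C)[n:5]1[n:9][n:7][cH:6][c:2]1-c1ccco1` the two substituents stand on neighbouring ring atoms, N5 and C2, and N9 stands between N5 and N7.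

How high is the saddle point, and where does the step end? The saddle point and the minima on both sides were optimised at B3LYP-D3(BJ)/def2-SVP. Unless something else is named, barriers are counted from the separated molecules and given in electronic energy, in the gas phase, at B3LYP-D3(BJ)/def2-SVP. The calculation gives an 11.9 kcal/mol barrier above the separated molecules, in electronic energy at B3LYP-D3(BJ)/def2-SVP in the gas phase. For the two sides of the step, the computed result is a -75.5 kcal/mol reaction energy between the separate, relaxed molecules of the two sides, in electronic energy at B3LYP-D3(BJ)/def2-SVP in the gas phase.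

What does this saddle point give at B3LYP-D3(BJ)/def2-TZVP, as a single point on those geometries? On the same geometries the calculation yields a 16.5 kcal/mol barrier above the separated molecules, in electronic energy at B3LYP-D3(BJ)/def2-TZVP//B3LYP-D3(BJ)/def2-SVP in the gas phase. Between the two sides it yields a -66.6 kcal/mol reaction energy between the separate, relaxed molecules of the two sides, in electronic energy at B3LYP-D3(BJ)/def2-TZVP//B3LYP-D3(BJ)/def2-SVP in the gas phase. From B3LYP-D3(BJ)/def2-SVP to B3LYP-D3(BJ)/def2-TZVP//B3LYP-D3(BJ)/def2-SVP the barrier, counted from the separated molecules, rises by 4.6 kcal/mol; both barriers are in electronic energy in the gas phase.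

The next name is PBE0-D3(BJ)/def2-SVP, with the basis set of the optimisation. What stands there? Here the saddle point comes out with an 11.7 kcal/mol barrier above the separated molecules, in electronic energy at PBE0-D3(BJ)/def2-SVP//B3LYP-D3(BJ)/def2-SVP in the gas phase. The two sides are separated by a -84.8 kcal/mol reaction energy between the separate, relaxed molecules of the two sides, in electronic energy at PBE0-D3(BJ)/def2-SVP//B3LYP-D3(BJ)/def2-SVP in the gas phase. From B3LYP-D3(BJ)/def2-SVP to PBE0-D3(BJ)/def2-SVP//B3LYP-D3(BJ)/def2-SVP the barrier, counted from the separated molecules, moves by 0.2 kcal/mol: the two values count as about the same; both barriers are in electronic energy in the gas phase.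

And with PBE0-D3(BJ)/def2-TZVP? The same geometries now give a 15.7 kcal/mol barrier above the separated molecules, in electronic energy at PBE0-D3(BJ)/def2-TZVP//B3LYP-D3(BJ)/def2-SVP in the gas phase. For the two sides there is a -77.5 kcal/mol reaction energy between the separate, relaxed molecules of the two sides, in electronic energy at PBE0-D3(BJ)/def2-TZVP//B3LYP-D3(BJ)/def2-SVP in the gas phase. From B3LYP-D3(BJ)/def2-SVP to PBE0-D3(BJ)/def2-TZVP//B3LYP-D3(BJ)/def2-SVP the barrier, counted from the separated molecules, rises by 3.8 kcal/mol; both barriers are in electronic energy in the gas phase.

One level remains, M06-2X/def2-TZVP. What does it give for this saddle point? On those geometries the calculation arrives at a 21.0 kcal/mol barrier above the separated molecules, in electronic energy at M06-2X/def2-TZVP//B3LYP-D3(BJ)/def2-SVP in the gas phase. Between the two sides stands a -71.6 kcal/mol reaction energy between the separate, relaxed molecules of the two sides, in electronic energy at M06-2X/def2-TZVP//B3LYP-D3(BJ)/def2-SVP in the gas phase. From B3LYP-D3(BJ)/def2-SVP to M06-2X/def2-TZVP//B3LYP-D3(BJ)/def2-SVP the barrier, counted from the separated molecules, rises by 9.1 kcal/mol; both barriers are in electronic energy in the gas phase.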